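`CC(C)(N)[CH:7]=[O:1].[H][H]`

Start at the aldehyde end: C7 carries one hydrogen and a double bond to O1, and its neighbour is a carbon with two methyl groups, an amino group and no hydrogen of its own. The step as drawn: `CC(C)(N)[CH:7]=[O:1].[H][H]>>CC(C)(N)[CH2:7][OH:1]`. A carbon-hydrogen bond forms, a hydrogen-oxygen bond forms, a hydrogen-hydrogen bond breaks and a carbon-oxygen double bond becomes a single bond: this pattern the step shares with the other members of its class, steps that start from two molecules, all from a public data set, all recomputed at one level. In the steps of one class the same bonds change and the same ones share an atom; the members have at most 9 non-hydrogen atoms.

Two molecules to keep apart in my head. One is the amino aldehyde `CC(C)(N)[CH:7]=[O:1]`, with four carbons, one nitrogen and one oxygen. The other is molecular hydrogen, `[H][H]`, whose two atoms are Ha and Hb, joined by a single bond and carrying nothing else. O1 is bonded to C7 alone and bears no hydrogen as drawn. The amino nitrogen stands two bonds from C7 and three from O1. Every species is drawn neutral, and neither reactant has a ring.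

Now the bonds. Ha-Hb breaks. C7-Hb forms, which puts Hb on the carbon end of the double bond. O1-Ha forms, which puts Ha on the oxygen end. C7-O1 drops to a single bond. At the saddle point C7, O1, Ha and Hb make up a ring of four atoms. New in the product `CC(C)(N)[CH2:7][OH:1]`: C7 now bears two hydrogens and O1 bears one, a primary alcohol group on the carbon next to the amino-bearing one.

B3LYP-D3(BJ)/def2-SVP for energies, geometries and harmonic frequencies alike, ideal gases at 298.15 K and 1 atm each; in this class two molecules meet at the saddle point, and barriers count from the separated molecules. From electronic to Gibbs free energy a barrier adds three changes: zero-point energy, thermal enthalpy, and entropy times minus the temperature. +10.6 kcal/mol: that is the correction of this step, whose barrier is 64.1 kcal/mol in electronic energy and 74.7 kcal/mol in free energy. Taken alone the entropy term amounts to +9.4 kcal/mol; joining two freely moving molecules into one unit at the saddle point trades translation and rotation for vibration. 44 steps of the class are counted: their median correction is +8.9 kcal/mol, and four of five run from +8.0 kcal/mol to +10.2 kcal/mol; this step's correction lies over that range. An estimate for a further step of the class: its electronic barrier and 8.9 kcal/mol on top, give or take 1.3 kcal/mol; at least four counted steps in five bear that out. Applied here the rule yields 73.0 kcal/mol, the calculation 74.7 kcal/mol; that leaves 1.7 kcal/mol, which is outside the margin.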